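How high is the barrier for this ring to move? Start with the drawing.

`[CH2:2]1[CH:5]([CH2:6][CH2:1][N:8]([CH2:7]1)[CH2:3]n1nc(n(c1=S)C)Cc1ccccc1)[c:4]1ccccc1`

The moving part is C7-C2-C5-C6-C1-N8, the saturated ring that holds N8. Notice that N8 and C5 sit opposite each other in that ring, with C1 and C6 along one side and C7 and C2 along the other. C5 carries a phenyl ring, joined through C4, and N8 carries a methylene, C3, which leads to a triazole thione ring. That ring also bears a methyl group on a nitrogen and a benzyl group on a carbon. What happens here is a piperidine ring leaving its chair. What does the start look like? In the chair, C4 on C5 is equatorial and C3 on N8 is equatorial. The source of both geometries and energies is the neural network potential OrbMol v2. Before you see any energy, hear how a forecast went.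

The forecaster, given only the drawing and the motion, took the starting form as the most relaxed the ring has, and looked for both the barrier and the end to lie clearly above it. The path was pictured as the familiar inversion of a saturated ring, with a region of almost eclipsed torsions around C5 or N8 setting the barrier. N8 was judged to soften the ring, for the torsions about its bonds cost less, its shape adjusts cheaply, and its lone pair leaves one eclipsing partner fewer, which placed the barrier a little below the all-carbon value. The phenyl group was thought to stay pseudo-equatorial and add little strain. Donation from N8 into the bond from C3 to the triazole nitrogen was thought largely to survive the motion, with some loss near the top. The heteroaryl group seemed too far from C5 for a contact with the phenyl to help much, and imperfect placement of the substituents nudged the estimate for the end upward.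

Now follow the calculated path from start to end. What did the ring do? A chair lies at the start and a twist-boat at the end. The group joined through C5-C4 turns as well. The total pucker of the ring moves from 0.58 Å through 0.58 Å in the transition state to 0.74 Å. The total of the bond angles around N8 moves from about 340° through 349° at the saddle to about 350°. Gas-phase electronic energy is meant, measured from the starting minimum. The computation returns a barrier of 9.1 kcal/mol. The barrier belongs to one initial conformer. The end lies 3.1 kcal/mol above the start. The same profile gives 6.0 kcal/mol for the reverse step. The potential stands in for ωB97M-V with def2-TZVPD. How did the forecast do? For the barrier the forecast stood at 10.3 kcal/mol, 1.2 kcal/mol too high. On the end minus the start the forecaster named 5.4 kcal/mol, which is 2.3 kcal/mol too high. This is the first leg of a ring inversion; the way on to the other chair was not computed.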